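What can be read off the structures before anything is computed? One molecule is `C/[CH:3]=[CH:2]/[CH:1]=[CH:9]/Cl`: a chain of four carbons, C3, C2, C1 and C9, with double bonds at C3-C2 and C1-C9. A methyl group sits on C3, and a chlorine sits on C9. The other molecule is `Fc1cccc(C[CH:6]=[O:8])c1`: a double bond joins C6 and O8, and on C6 stands a methylene group that leads to a fluorinated benzene ring.

Which atoms can meet? Each end of the chain can take either end of the carbon-oxygen double bond, so two ways of joining exist. Paths 1 and 2 form C3-C6 and C9-O8, as drawn for path 2 in `C/[CH:3]=[CH:2]/[CH:1]=[CH:9]/Cl.Fc1cccc(C[CH:6]=[O:8])c1>>C[C@H:3]1[CH:2]=[CH:1][C@@H:9](Cl)[O:8][C@@H:6]1Cc1cccc(F)c1`. Paths 3 and 4 form C9-C6 and C3-O8, as drawn for path 3 in `C/[CH:3]=[CH:2]/[CH:1]=[CH:9]/Cl.Fc1cccc(C[CH:6]=[O:8])c1>>C[C@@H:3]1[CH:2]=[CH:1][C@H:9](Cl)[C@H:6](Cc2cccc(F)c2)[O:8]1`. Is that all that separates them? Each pair also holds two shapes: path 1 and path 3 are endo, path 2 and path 4 are exo. In every path the reacting atoms form a ring of six atoms at the transition state. In the drawn products C2-C1 rises to a double bond, C3-C2 and C1-C9 drop to single bonds, and C6-O8 drops to a single bond.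

What did a forecaster make of these structures, with no number in hand? The forecaster reasoned that the carbonyl carbon C6 would be the electrophilic end and would want the diene terminus with the most electron density. It reasoned that the chlorine would push density toward the remote C3 and that the methyl on C3 would help, though it was probably mistaken about the methyl, which tends to push density the other way, toward C9. The forecaster expected that O8 would then land on C9, which the chlorine should polarize positively. Paths 1 and 2 should therefore lie below paths 3 and 4. Within each pair the forecaster reasoned that an exo approach should be slightly easier, since an endo arm on C6 would offer no attraction and would only press on the diene. The forecaster judged that the barriers would rise from path 2 through path 1 and path 4 to path 3.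

For the energies, unless something else is named, barriers are counted from the separated molecules and given in electronic energy, in the gas phase, at ωB97M-V/def2-TZVP//B3LYP-D3(BJ)/def2-SVP. The blind forecast that the barriers would rise in the order path 2, path 1, path 4 and path 3 does not hold: in rising order of the barrier in electronic energy above the separated molecules at ωB97M-V/def2-TZVP//B3LYP-D3(BJ)/def2-SVP in the gas phase: path 3, 19.5 kcal/mol, and path 4, 20.2 kcal/mol, about the same; path 1, 22.7 kcal/mol; path 2, 24.2 kcal/mol.

Can path 3 and path 4 be told apart? The barrier in electronic energy above the separated molecules at ωB97M-V/def2-TZVP//B3LYP-D3(BJ)/def2-SVP in the gas phase of path 3 and that of path 4 lie 0.7 kcal/mol apart, which counts as about the same. Path 3 and path 4 lie too close to name a winner. And the other two, set against path 3? The barrier in electronic energy above the separated molecules at ωB97M-V/def2-TZVP//B3LYP-D3(BJ)/def2-SVP in the gas phase of path 1 lies 3.2 kcal/mol above that of path 3. The barrier in electronic energy above the separated molecules at ωB97M-V/def2-TZVP//B3LYP-D3(BJ)/def2-SVP in the gas phase of path 2 lies 4.7 kcal/mol above that of path 3.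

These are heights alone. What must be known next is where the two new bonds stand at each transition state, and how far they have come. That second question needs a measure: bond orders are Wiberg bond orders in the IAO basis, at B3LYP-D3(BJ)/def2-SVP.

In the calculation, path 2 shows 2.04 Å for C3-C6 and 2.01 Å for C9-O8 at the transition state of path 2, with a synchronicity of 0.82 at the transition state of path 2. On average the two forming bonds stand at 42% of their change in bond order at the transition state of path 2. Path 3 has 2.02 Å for C9-C6 and 2.06 Å for C3-O8 at the transition state of path 3, with a synchronicity of 0.82 at the transition state of path 3. On average the two forming bonds stand at 42% of their change in bond order at the transition state of path 3. Path 4 has 2.06 Å for C9-C6 and 2.02 Å for C3-O8 at the transition state of path 4, with a synchronicity of 0.87 at the transition state of path 4. On average the two forming bonds stand at 42% of their change in bond order at the transition state of path 4. Path 1 has 1.96 Å for C3-C6 and 2.08 Å for C9-O8 at the transition state of path 1, with a synchronicity of 0.72 at the transition state of path 1. On average the two forming bonds stand at 41% of their change in bond order at the transition state of path 1. Which of its two new bonds stands further on? At the transition state of path 1, C3-C6 is further along than C9-O8. And where does the saddle point lie along each path? The transition state is central in all four paths.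

What do the products come to in the calculation? In rising order of the reaction energy in electronic energy between the separate, relaxed molecules of the two sides at ωB97M-V/def2-TZVP//B3LYP-D3(BJ)/def2-SVP in the gas phase: path 2, -32.3 kcal/mol; path 3, -30.5 kcal/mol, and path 4, -30.5 kcal/mol, about the same; path 1, -27.1 kcal/mol. Does the reaction energy go along with the barrier here? Among the four paths, in three of the five pairs that differ in both, the lower barrier in electronic energy above the separated molecules at ωB97M-V/def2-TZVP//B3LYP-D3(BJ)/def2-SVP in the gas phase goes with the higher reaction energy between the separate, relaxed molecules of the two sides, in the other two with the lower: the two do not go one way together.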